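Two reactions are on the board today, the first `C=[CH:7][C:1]#[C:12][NH2:9]>>C=[C:7]=[CH:1][C-:12]=[NH2+:9]` and the second `N/[CH:11]=[C:13](/O)[C:8]([CH:4]=O)=[CH2:6]>>N[C@@H:11]([CH:4]=O)[C:13](O)=[C:8]=[CH2:6]`. Give them a minute before anything else, and read each drawing from left to right. Each has one molecule on the left and one on the right, and you can work out what changes in each from the labels alone.

Start with the first reaction. What goes in is `C=[CH:7][C:1]#[C:12][NH2:9]`, an open chain of four carbons and one nitrogen. Read along it. A methylene end is double-bonded to C7, C7 carries H7 and is single-bonded to C1, C1 is triple-bonded to C12, and C12 bears the amino group, whose nitrogen is N9. You can call the molecule an alkyne with a vinyl group at one end and an amino group at the other. Count the bonds to hydrogen as you go: two at the methylene end, one at C7, two at N9, five of them.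

What happens to the chain? H7 leaves C7 and lands on the neighbouring carbon, C1. So C1-H7 forms and C7-H7 breaks, and these are the only two bonds in the step that form or break. Three others change their order, and each can be read off the drawing. C7-C1 rises to a double bond, which puts a double bond on either side of C7 and makes an allene of the three carbons from the methylene end to C1. C12-C1 drops to a single bond, and the triple bond is gone. N9-C12 rises to a double bond. The product, `C=[C:7]=[CH:1][C-:12]=[NH2+:9]`, carries a formal negative charge on C12 and a formal positive charge on N9, and the reactant is drawn with no charges at all. At the end you have an allene, a carbon-nitrogen double bond and a pair of opposite formal charges, none of which stood in the starting chain. The transition state holds a ring of three named atoms, C7, C1 and H7, and N9-C12 lies outside that ring. H7 travels one carbon along the chain, and the calculation takes it from the left-hand drawing to the right-hand one. All barriers here stand at ωB97M-V/def2-TZVP on geometries from B3LYP-D3(BJ)/def2-SVP in the gas phase; each barrier is counted from the minimum at the reactant end of the path. Temperature 298.15 K; zero-point and thermal terms from a frequency calculation at B3LYP-D3(BJ)/def2-SVP. For the first reaction, in kcal/mol: 69.5 in electronic energy, 65.8 with zero-point energy, 65.5 as an enthalpy, 66.1 as a free energy (harmonic, 1 atm), 66.2 as a free energy (low modes after Grimme, 1 M).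

Now the second reaction. What goes in is `[CH2:6]=[C:8]([CH:4]=O)/[C:13](O)=[CH:11]\N`, a diene with a group on three of its four backbone carbons. The backbone runs from C11, double-bonded to C13, through C13-C8, a single bond as drawn, to C8, double-bonded to the methylene carbon C6. C11 bears the amino group and one hydrogen, C13 bears a hydroxyl group, and C8 bears a formyl group, whose carbon is C4. Here the count of bonds to hydrogen goes two at nitrogen, one at oxygen, one each at C11 and C4, two at C6, seven of them.

What travels this time is the whole formyl group. It leaves C8 and lands on C11, with C13 lying between the two. So C4-C11 forms and C8-C4 breaks, and each of these bonds has carbon at both ends. C13-C8 rises to a double bond, and C13-C11 drops to a single bond. C8-C6 is drawn double on both sides. The product, `[CH2:6]=[C:8]=[C:13](O)[C@@H:11](N)[CH:4]=O`, is again an allene, running from C13 through C8 to C6, with the hydroxyl group still on C13. C11 has gone from a double-bonded carbon to one with four single bonds, to the amino group, the formyl group, a hydrogen and C13, and the drawing gives it a defined handedness. Every atom of the product is drawn without a formal charge. The transition state holds a ring of four named atoms, C4, C11, C13 and C8, and C8-C6 lies outside that ring. The formyl carbon C4 ends two carbons along from where it began, and the calculation takes it the whole way. From electronic energy to free energy, the second reaction's barrier in kcal/mol reads 67.7 (electronic energy), 65.7 (zero-point energy added), 65.7 (enthalpy), 65.5 (free energy, harmonic, 1 atm), 65.6 (free energy, low modes after Grimme, 1 M).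

Now lay the two reactants next to each other. Both are open chains with an amino group at one terminus, and both end as an allene that neither started with. In both, one bond forms and one breaks, and what leaves one carbon lands on another carbon of the same backbone. The first reaction starts from a triple bond and ends with formal charges, and the second starts from two double bonds and ends with none. The first holds nitrogen as its sole heteroatom, and the second adds two oxygens. What travels in the first reaction is one hydrogen between neighbouring carbons, and what travels in the second is a group of several atoms across one carbon. On each side of each arrow stands one molecule. A move of the standard state from 1 atm to 1 M changes neither free-energy barrier: one species goes in and one saddle point comes out in each reaction. Apart from the standard state, the last step moves the first reaction's barrier by about 0.0 and the second's by about 0.0 kcal/mol: the low modes' treatment after Grimme.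

Look at the atoms at the ends of the bonds that form and break, and compare the two drawings: one or more of the bonds that form or break in the first reaction end at a hydrogen atom, in the second reaction none does; both start from one molecule and end as one; the two are paired because their electronic barriers lie within 5.0 kcal/mol, their heavy atoms within three, they share no molecule and are not of one class. The first reaction's barrier is the higher by 1.8 kcal/mol in electronic energy; in free energy (low modes after Grimme, 1 M) no more than 1.0 kcal/mol lies between the two. Zero-point energy gives -1.7, the step to enthalpy -0.3, the step to free energy +0.8 and the last step 0.0 kcal/mol to the first reaction's barrier less the second's: in sum -1.2 kcal/mol, from +1.8 kcal/mol in electronic energy to +0.6 kcal/mol in free energy (low modes after Grimme, 1 M); a plus raises the first reaction's barrier against the second's. Of the four steps zero-point energy moves the gap most; that step leads in 74 of every 100 pairs of this kind (a hydrogen at the changing bonds in one reaction alone; both from one molecule to one) drawn as this one is, computed alike, in which one step leads at all; what zero-point energy gives, the step to free energy takes back in part. With zero-point energy the first reaction's barrier changes by -3.7 and the second reaction's by -2.0 kcal/mol: the lower step, by 1.7 kcal/mol, is the first reaction's. C7-H7 sits at the inner carbon of the vinyl group in the reactant as drawn, next to the carbon that bears the triple bond. Above 2,500 cm-1 the first reaction has five modes in the reactant and four at the saddle point, the second seven and seven; in both the first count equals the number of bonds to hydrogen atoms; the first reaction has one such mode fewer at its saddle point and one bond to hydrogen that breaks, C7-H7; the second reaction has none fewer and none that breaks. Take the stretches of the drawn bonds to hydrogen, and then everything else: of the two zero-point steps the modes above 2,500 cm-1 give -4.7 in the first reaction and -0.4 kcal/mol in the second, 4.3 kcal/mol apart, the lower in the first reaction; all other modes together give +1.0 in the first and -1.6 kcal/mol in the second. For the pair on the board, as in 79 of 100 pairs of this kind, the reaction with a hydrogen among the atoms whose bonds form or break has the lower zero-point step; this share is counted over all pairs of the kind, and asks only which zero-point step is the lower. The modes above 2,500 cm-1 are the stretches of the bonds to hydrogen; in the first reaction the hydrogen whose bond breaks has no such stretch at the saddle point, and that stretch's zero-point energy comes off the barrier; all other modes together take back 2.6 kcal/mol of the 4.3 kcal/mol that the modes above 2,500 cm-1 put between the two zero-point steps.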